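`FC(F)[C:1]#[N+:6][S-:2].C[C:8](C)=[CH:7]C=O>>C[C:8]1(C)[C:1](C(F)F)=[N:6][S:2][C@H:7]1C=O`

`[CH:1]#[N+:6][S-:2].C[C:8](C)=[CH:7]C=O>>C[C:8]1(C)[CH:1]=[N:6][S:2][C@@H:7]1C=O`

Each of the two reactions drawn here, read from left to right, is a 1,3-dipolar cycloaddition of a nitrile sulfide to an alkene.

The difluoromethyl member and the hydrogen member start from the same alkene and share the same nitrile sulfide core. The alkene has its double bond between C8 and C7: C8 carries two methyl groups, and C7 carries a hydrogen atom and an aldehyde group. The nitrile sulfide is an open chain of C1, N6 and S2, drawn with a triple bond C1-N6, a positive charge on N6 and a negative charge on S2. In both reactions the bond C1-C8 forms and the bond S2-C7 forms. C8-C7 drops to a single bond, and C1-N6 drops to a double bond. The one group that is changed sits on C1: the difluoromethyl member has a difluoromethyl group there, and the hydrogen member has a hydrogen atom. C1 gains a bond, so the changed group stands directly on a reacting atom. Each product is a neutral five-membered ring of three carbon atoms, one nitrogen atom and one sulfur atom. Around that ring, C1 is double-bonded to N6, N6 is bonded to S2, S2 to C7, C7 to C8, and C8 to C1.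

The geometries come from the gas phase for both media; electronic energy and the level B3LYP-D3(BJ)/def2-SVP hold for every barrier here; the zero of both barriers is the separated molecules; which barrier is the lower is said only for gaps over 1.0 kcal/mol. In the gas phase the calculation gives 2.2 kcal/mol for the difluoromethyl member and 4.2 kcal/mol for the hydrogen member, a gap of 2.0 kcal/mol with the difluoromethyl member as the lower. The barriers in a conductor-like polarizable continuum model of toluene are 3.4 kcal/mol for the difluoromethyl member and 5.4 kcal/mol for the hydrogen member: the difluoromethyl member has the lower one, by 2.0 kcal/mol. The difluoromethyl member's barrier moves by +1.2 kcal/mol from the gas phase to the conductor-like model of toluene, the hydrogen member's by +1.2 kcal/mol: taken as the hydrogen member's barrier less the difluoromethyl member's, the gap is +2.0 kcal/mol before the change and after, no move to the tenth. Taking the counted pairs of the class together, 522 pairs of 364 reactions, a gap moves by 0.3 kcal/mol in the median where a barrier moves by 1.5 kcal/mol (sizes alone), and by 0.6 kcal/mol or less in eight pairs of ten; where the gap is called in the gas phase, in 284 pairs, the order holds in the conductor-like model of toluene in 258, turns in none and is too close to call in 26; this pair is among those counted. When a further pair of the class is taken up, the gap in the gas phase stands for the gap in the conductor-like model of toluene, give or take 0.6 kcal/mol in eight cases of ten; a single barrier is another matter: its median move, 1.5 kcal/mol, is at least twice the gap's, 0.3 kcal/mol; what is counted is how the change of medium carries through a pair, not the error of the continuum model. For this pair the gap's move is 0.0 kcal/mol: within the 0.6 kcal/mol of eight in ten; the difluoromethyl member has the lower barrier in the gas phase and in the conductor-like model of toluene alike: the order holds.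

How often such an estimate holds was counted on some computed cases of the class; for further cases it may hold less often.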